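The forecaster could see the structures, the bonds that change, the level and the medium; it could see no number of the calculation. The reaction as drawn is `C[C:1](=[O:3])[C:6](C(F)F)=[C:5]=[O:8].[CH:2]#[CH:10]>>C[c:1]1[o:3][cH:2][cH:10][c:5](=[O:8])[c:6]1C(F)F`. As drawn, from left to right, this step is a [4+2] cycloaddition of an alpha-oxoketene with an alkyne to a 4H-pyran-4-one. Partner A is `C[C:1](=[O:3])[C:6](=[C:5]=[O:8])C(F)F`, which bears C1, O3, C5, C6 and O8, and partner B is `[CH:2]#[CH:10]`, which bears C2 and C10.

In partner A, C1 carries a methyl group and a double bond to O3. C6 carries the difluoromethyl group and joins C1 to C5. C5 is the central carbon of the ketene unit, with double bonds to C6 and O8. In partner B, C2 and C10 share a triple bond. Two bonds form, O3-C2 and C5-C10. The product holds a six-membered ring. O8 stays outside that ring as the carbonyl oxygen on C5. The methyl group and the difluoromethyl group stay on the ring as substituents, and neither of them takes part in a bond that forms.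

The forecaster pictured partner A as a four-atom unit running from O3 through C1 and C6 to C5. It pictured partner B as the two-atom part of the new ring. The forecaster reasoned that the central carbon of a ketene would be its most electrophilic site. It thought that conjugation with the acetyl group through C6 should activate C5 further. The forecaster argued that the ketone oxygen would be a weak nucleophile, and mistook it for a soft one, though a carbonyl oxygen is hard. It assumed that acetylene would offer little polarization to favor either end. The forecaster expected C5-C10 to be the shorter of the two forming bonds at the transition state, and it expected O3-C2 to stay long. The forecaster judged acetylene to be an unactivated partner. It reasoned that the barrier from the complex should include the loss of rotational and translational freedom on the way to a cyclic transition state. The forecaster concluded that the transition state would be central once both forming bonds were averaged.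

The path runs in one stage. The optimised saddle point has C5-C10 at 2.07 Å at the transition state. The forecast of 2.05 Å for C5-C10 is 0.02 Å shorter than the calculated value and counts as a hit. On the oxygen side the same structure has O3-C2 at 2.22 Å. The forecast of 2.45 Å for O3-C2 is 0.23 Å longer than the calculated value. For comparison, the product has C5-C10 at 1.47 Å at the product end of the path and O3-C2 at 1.35 Å.

The bond orders are of Wiberg's kind, in the IAO basis and the charges are IAO charges, at B3LYP-D3(BJ)/def2-SVP. In the calculation the forming bonds stand at a bond order of 0.17 for O3-C2 at the transition state and a bond order of 0.33 for C5-C10. The bonds already present in partner A appear with a bond order of 1.14 for C1-C6, a bond order of 1.66 for O3-C1 and a bond order of 1.42 for C6-C5. The triple bond of partner B shows a bond order of 2.56 for C2-C10, and the bond to O8 shows a bond order of 1.95 for C5-O8. O3-C2 has covered 15% of the way to its product bond order, and C5-C10 has covered 31% of the way to its product bond order. The two forming bonds have made 23% of their change in bond order on average. C5-C10 is further along than O3-C2 at the transition state. The blind forecast that the transition state would be central does not hold: the transition state is early.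

Charge moves between the molecules as well: partner B has given up 0.15 e of charge at the transition state, and partner A has taken up 0.15 e of charge at the transition state. Within partner B, the computed structures have a charge of -0.20 e on C2 at the reactant end of the path and a charge of -0.04 e on C2 at the transition state.

The energies come next. For all of them, the level is ωB97M-V/def2-TZVP//B3LYP-D3(BJ)/def2-SVP in the gas phase and the energies are given in free energy (low modes after Grimme, 1 atm), unless something else is named; a barrier is counted from the complex of the two partners. The calculation gives a -49.3 kcal/mol reaction energy in free energy (low modes after Grimme, 1 atm) between the minima at the two ends of the path at ωB97M-V/def2-TZVP//B3LYP-D3(BJ)/def2-SVP in the gas phase. On the way to the saddle point, the electronic distortion energy of partner B at B3LYP-D3(BJ)/def2-SVP in the gas phase, 6.6 kcal/mol, is smaller than that of partner A, 18.5 kcal/mol. Against this distortion stands an electronic interaction energy of -10.3 kcal/mol between the two distorted partners at the transition state at B3LYP-D3(BJ)/def2-SVP in the gas phase. The same electronic description yields a barrier in electronic energy above the separated molecules at B3LYP-D3(BJ)/def2-SVP in the gas phase that comes to 14.7 kcal/mol. Finally, the computed profile has a barrier in free energy (low modes after Grimme, 1 atm) above the complex of the two partners at ωB97M-V/def2-TZVP//B3LYP-D3(BJ)/def2-SVP in the gas phase that comes to 27.0 kcal/mol. The blind forecast of 27.0 kcal/mol for the barrier in free energy (low modes after Grimme, 1 atm) above the complex of the two partners at ωB97M-V/def2-TZVP//B3LYP-D3(BJ)/def2-SVP in the gas phase is exactly the calculated value and counts as a hit.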